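A: All three channels share one reactant, `[CH3:7]/[N:1]=[C:3](\[NH2:5])C#N`. C7 is a methyl carbon bonded to N1, N1 is double-bonded to C3, and C3 carries the amino nitrogen N5 and a cyano group. Each channel breaks C7-H7, and in each of them N1-C3 drops to a single bond.

B: Then the fork lies in what receives H7. What are the options?

A: Channel 1 is `N#C/[C:3](=[N:1]/[CH3:7])[NH2:5]>>N#C[C-:3]([N:1]=[CH2:7])[NH3+:5]`. N5-H7 forms, and C7-N1 rises to a double bond. As drawn, the product has a negative formal charge on C3 and a positive one on N5.

B: And channel 2?

A: That one is `N#C/[C:3](=[N:1]/[CH3:7])[NH2:5]>>[H]/[N:5]=[C:3](\C#N)[N:1]=[CH2:7].[H][H]`. H7-H5 forms and N5-H5 breaks, while C7-N1 and C3-N5 each rise to a double bond. The product side holds `[H]/N=C(\C#N)N=C` and `[H][H]`, optimised together in one structure. At the transition state the reacting atoms form a ring of six atoms.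

B: The third?

A: Channel 3 is `N#C/[C:3](N)=[N:1]/[CH3:7]>>[N-]=C=[C:3](N)[NH:1][CH2+:7]`. N1-H7 forms, the bond from C3 to the cyano carbon rises to a double bond, and the cyano triple bond drops to a double bond. As drawn, the product has a positive formal charge on C7 and a negative one on the nitrogen of the former cyano group. At the transition state, three of the four named atoms form a ring, and a bond that changes lies outside it.

B: So there are two open questions. How far have the changing bonds come at each saddle point, and how high is each barrier?

A: Throughout, the charges are IAO charges and the bond orders are of Wiberg's kind, in the IAO basis, at B3LYP-D3(BJ)/def2-SVP on the data set's geometries. Take channel 1: the two forming and breaking bonds have made 66% of their change in bond order on average at the transition state of channel 1, and the calculation has a synchronicity of 0.97 at the transition state of channel 1.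

B: Channel 2 has three such bonds.

A: Yes: the three forming and breaking bonds have made 65% of their change in bond order on average at the transition state of channel 2, with a synchronicity of 0.94 at the transition state of channel 2. For channel 3, the two forming and breaking bonds have made 67% of their change in bond order on average at the transition state of channel 3, alongside a synchronicity of 0.97 at the transition state of channel 3.

B: Now the heights.

A: For these, energies are given in electronic energy at ωB97X-D3/def2-TZVP in the gas phase, unless something else is named, and a barrier is counted from the reactant as the data set optimised it. The energies at ωB97X-D3/def2-TZVP are those of the data set of Grambow, Pattanaik and Green; the set checked for each saddle point that the motion of the imaginary mode fits the bonds that change and reports no path followed down from any of them; bond orders, charges and any energy named at B3LYP-D3(BJ)/def2-SVP are ours, on the data set's geometries. Across the three, in rising order of the barrier in electronic energy at ωB97X-D3/def2-TZVP in the gas phase (above the reactant as the data set optimised it): channel 1, 62.4 kcal/mol; channel 2, 65.8 kcal/mol; channel 3, 73.6 kcal/mol.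

B: What can be said of the outcome?

A: Set channel 1 beside channel 2: the barrier in electronic energy at ωB97X-D3/def2-TZVP in the gas phase (above the reactant as the data set optimised it) of channel 2 lies 3.4 kcal/mol above that of channel 1. No winner is named among these channels: the data set holds further channels from this reactant that are not told here.

B: How do the two sides of each step compare?

A: For the product sides, in rising order of the reaction energy in electronic energy at ωB97X-D3/def2-TZVP in the gas phase (between the two sides as the data set optimised them): channel 3, 31.6 kcal/mol; channel 2, 42.1 kcal/mol; channel 1, 50.6 kcal/mol.

B: What sets the saddle points apart? Where do they sit?

A: In the calculation, the transition state is late in all three channels.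

B: And the bonds to hydrogen within a channel?

A: For the pair in channel 1: at the transition state of channel 1, C7-H7 and N5-H7 are about equally far along. In channel 2, C7-H7 and N5-H5 are about equally far along at the transition state of channel 2.

B: What charge does H7 carry in each?

A: The calculation places 0.21 e on H7 at the transition state of channel 1, -0.05 e on H7 at the transition state of channel 2 and 0.32 e on H7 at the transition state of channel 3.

B: And the carbon that gives it up?

A: Those saddle points show -0.39 e on C7 at the transition state of channel 1, -0.06 e on C7 at the transition state of channel 2 and -0.37 e on C7 at the transition state of channel 3.

B: Channel 2 also involves H5 and N5. What do they carry?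

A: There the optimised structure has 0.13 e on H5 at the transition state of channel 2 and -0.44 e on N5.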